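`COc1cccc([C:8]2=[C:2](C)[CH2:9][N:4]=[N:3][CH2:7]2)c1`

The bonds to look for are C9-N4 and C7-N3 in this reaction: `COc1cccc([C:8]2=[C:2](C)[CH2:9][N:4]=[N:3][CH2:7]2)c1>>COc1cccc([C:8]([C:2](C)=[CH2:9])=[CH2:7])c1.[N:4]#[N:3]`. As drawn, from left to right, this step is a retro-Diels-Alder loss of dinitrogen from a 3,6-dihydropyridazine to a diene. The reactant is a neutral six-membered ring of four carbons and two nitrogens, running C8, C2, C9, N4, N3, C7 and back to C8. N3 and N4 stand next to each other and share a double bond, and the other double bond of the ring joins C2 and C8. C9 and C7 are methylene carbons: C9 lies between C2 and N4, and C7 lies between C8 and N3. The two sides of the ring differ as drawn. C2 carries a methyl group, while C8 carries a benzene ring with a methoxy group meta to the point of attachment. Now the changes. C9-N4 breaks and C7-N3 breaks, which opens the ring and releases N3 and N4 as one small molecule, dinitrogen, in which N3-N4 is drawn as a triple bond. On the carbon side, C9-C2 rises to a double bond, C8-C7 rises to a double bond, and C2-C8 drops to a single bond. The organic product is an open chain of four carbons in a row, C9, C2, C8, C7, with a methylene group at each end and two double bonds joined through C2-C8. As its zero a barrier has the reactant at its lowest located minimum; the structures are the gas-phase ones throughout, and a solvent model is laid on them in single-point calculations; one level serves throughout, B3LYP-D3(BJ)/def2-SVP, and the energies are electronic. In a conductor-like polarizable continuum model of acetonitrile this step's barrier is 14.0 kcal/mol; in the SMD (solvation model based on density) continuum model of acetonitrile it is 14.9 kcal/mol: a change of +0.9 kcal/mol. In the class as counted, 345 steps, the median of the shifts is +0.7 kcal/mol, and +0.5 kcal/mol to +0.9 kcal/mol is the span of eight in ten; this step, itself counted, lies at the upper edge of that span. When a further step of the class is taken up, the class's rule gives that step's barrier in the SMD model of acetonitrile as the one in the conductor-like model of acetonitrile plus 0.7 kcal/mol, plus or minus 0.2 kcal/mol, the farthest that the span runs from its median; the margin is on the shift alone, not on how true either model is. With this step's own numbers the rule reads 14.0 kcal/mol plus 0.7 kcal/mol, or 14.7 kcal/mol; the calculation in the SMD model of acetonitrile gives 14.9 kcal/mol, a distance of 0.2 kcal/mol, inside the margin; without the 0.7 kcal/mol of the rule the gap is 0.9 kcal/mol.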